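How far along its path does the saddle point of this step lie, and where does that place the step among others of its class?

At the reactant end of the path, before any bond has started to change, there are two molecules, `[CH:7]#[N+:8][NH-:2]` and `Cc1cccc(/[CH:6]=[N:5]/C)c1`; the product end of the path is the single molecule `Cc1cccc([C@@H:6]2[NH:2][N:8]=[CH:7][N:5]2C)c1`. As drawn, from left to right, this step is a 1,3-dipolar cycloaddition of a nitrile imine to an imine.

In the nitrile imine, three heavy atoms stand in a chain: C7, N8 and N2. C7 is a terminal carbon that carries one hydrogen and is joined to N8 by a triple bond as drawn. N8 carries the formal positive charge and bears no hydrogen. N2 carries the formal negative charge and bears one hydrogen. Each end of this chain therefore bears a hydrogen as its sole substituent, and no carbon group sits on C7 or N2.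

In the imine, C6 and N5 are joined by a double bond. C6 carries one hydrogen and a benzene ring, and that ring has a methyl group meta to the point where C6 is attached. N5 carries a methyl group and bears no hydrogen.

Two bonds form, and they join the ends of the chain to the two atoms of the imine double bond: C7-N5 is a new bond, and N2-C6 is a new bond. As drawn, no bond breaks. N5-C6 drops to a single bond. C7-N8, a triple bond in the nitrile imine, is drawn as a double bond in the product. N8-N2 is drawn single on both sides, and the product is drawn with formal charges on neither N8 nor N2.

The product holds a five-membered ring, read round as C6, N2, N8, C7 and N5. Every substituent stays where it stood: C6 has its hydrogen and its methyl-bearing benzene ring and is drawn as a stereocentre, N2 has its hydrogen, C7 has its hydrogen and N5 has its methyl group.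

C7, N8, N2, C6 and N5 are the reacting atoms, and at the saddle point they form a ring of five atoms.

At B3LYP-D3(BJ)/def2-SVP in the gas phase: electronic energies, counted from the complex of the two partners; a bond's progress is the share made of its change in Wiberg bond order between the path's two ends. 9.6 kcal/mol is the barrier, -49.5 kcal/mol the reaction energy. At the saddle point C7-N5 measures 2.06 Å (bond order 0.33) and N2-C6 measures 2.60 Å (bond order 0.11). At the saddle point the two forming bonds have come 20% of their way on the mean; its class, 39 steps computed alike, has a median of 21%, with eight of ten from 19% to 24%: this step lies at the lower edge of that span, within a point of its end. Of these steps the half with a reaction energy of -52.4 kcal/mol or under has its saddle points at a median of 20%, the other half at 22%: 2 points apart, the more downhill half the less far along, but step by step the tie is weak (a correlation of +0.39 between reaction energy and progress; under +0.50): in this class the two halves do not part clearly; this step is of the less downhill half. Beside two other classes computed alike, from the most downhill on, each with its median reaction energy and the median of how far the bonds have come at its saddle points: this step's own class, 39 steps: -52.4 kcal/mol, 21%; 153 steps of the kind a hetero-Diels-Alder reaction of a heterodiene with an alkene: -28.7 kcal/mol, 36%; 65 steps of the kind a sulfoxide syn elimination: +1.2 kcal/mol, 50%. On a next step of this step's class allow for 3 points to either side of the class's median: eight of ten or more of its steps lie within that. At the more reliable ωB97M-V/def2-TZVP the median reaction energy for the sulfoxide syn elimination would be about +10 kcal/mol in place of +1.2 kcal/mol.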